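Which bonds have to be made and which broken in `[CH:2]#[N+:7][CH2-:9].CS(=O)(=O)[C:1](C)=[CH2:4]>>CS(=O)(=O)[C@@:1]1(C)[CH:2]=[N:7][CH2:9][CH2:4]1`? No bond breaks outright, and no atom leaves either molecule. The new bonds are C2-C1 and C9-C4, and C1-C4 drops to a single bond.

As drawn, from left to right, this step is a 1,3-dipolar cycloaddition of a nitrile ylide to an alkene.

What does the three-atom partner look like? The nitrile ylide `[CH:2]#[N+:7][CH2-:9]` is a chain of C2, N7 and C9. C2 carries one hydrogen and is triple-bonded to N7, which bears the formal positive charge. N7 is singly bonded to C9, a methylene end with the formal negative charge.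

What does the alkene bring? In `[CH2:4]=[C:1](C)S(C)(=O)=O` a double bond joins C1 to C4. C4 is a methylene end with two hydrogens. C1 carries a methyl group and a methylsulfonyl group, attached through sulfur.

What stands on the product side? The product `C[C@:1]1(S(C)(=O)=O)[CH:2]=[N:7][CH2:9][CH2:4]1` is a neutral five-membered ring of C1, C2, N7, C9 and C4, with nitrogen as its one heteroatom. A double bond joins C2 to N7, and C9 and C4 are the two methylene carbons of the ring. C1 now bears four different substituents and is a stereocentre, drawn as one configuration.

A reaction energy is the difference between the separate, relaxed molecules of the two sides; the two levels differ in how the energy is computed, not in the structures: the geometries are those of B3LYP-D3(BJ)/def2-SVP; all energies are electronic energies in the gas phase.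

This step's reaction energy is -73.6 kcal/mol at B3LYP-D3(BJ)/def2-SVP and -67.4 kcal/mol at B3LYP-D3(BJ)/def2-TZVP; the shift is +6.2 kcal/mol.

Within the class, over 262 counted steps, the shift has a median of +4.9 kcal/mol, eight of ten from +4.1 kcal/mol to +5.8 kcal/mol; this step, one of those counted, lies over that span.

On a further step of the class, add 4.9 kcal/mol to the value at B3LYP-D3(BJ)/def2-SVP, and the result estimates that step's reaction energy at B3LYP-D3(BJ)/def2-TZVP, usually to within 0.9 kcal/mol, that span's farthest reach from its median; what the margin covers is the shift's spread among the counted steps, not the error of either level.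

Applied to this step, the rule turns -73.6 kcal/mol into -68.7 kcal/mol (plus 4.9 kcal/mol); the calculation at B3LYP-D3(BJ)/def2-TZVP has -67.4 kcal/mol; the difference, 1.3 kcal/mol, is outside the margin.

How often such an estimate holds was counted on some computed cases of the class; for further cases it may hold less often.

On the same geometries the more reliable ωB97M-V/def2-TZVP gives this step a reaction energy of -77.6 kcal/mol.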